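Which bonds have to be made and broken between the named atoms of `COC(=O)[N:7]=[C:8]=O.[CH4:6]>>COC(=O)[NH:7][C:8](=O)[CH3:6]`, and what does the calculation give for the barrier of this step beside the other steps of its class?

The bonds that change in this step: a carbon-carbon bond forms, a hydrogen-nitrogen bond forms, a carbon-hydrogen bond breaks and a carbon-nitrogen double bond becomes a single bond; the members of its class, steps that start from two molecules, drawn from a public data set and recomputed here, share this pattern. In the steps of one class the same bonds change and the same ones share an atom; the members have at most 10 non-hydrogen atoms.

C6-C8 and N7-H6 have to be made, C6-H6 has to be broken, and N7-C8 drops to a single bond. The two molecules are methoxycarbonyl isocyanate and methane, and neither carries a formal charge. In the isocyanate, N7 bears the methoxycarbonyl group, an ester carbon with a methoxy oxygen and a carbonyl oxygen, and is double-bonded to C8. C8 has two neighbours, N7 and a terminal oxygen, and each is joined to it by a double bond. Methane supplies C6, which bears four hydrogens, H6 among them. The methane adds across N7-C8, H6 to N7 and C6 to C8. At the saddle point the reacting atoms C6, H6, N7 and C8 form a ring of four atoms. New in the product are a methyl group on C8, now a carbonyl carbon singly bonded to N7, and an N-H bond at N7, which bears the former H6, the methoxycarbonyl group and C8.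

Electronic energies in the gas phase, barriers from the separated molecules; both levels on geometries from B3LYP-D3(BJ)/def2-SVP. This step's barrier reads 68.2 kcal/mol at M06-2X/def2-TZVP and 67.8 kcal/mol at ωB97M-V/def2-TZVP, a move by -0.4 kcal/mol. Among the 76 steps of its class computed alike the median move is -0.9 kcal/mol; between -1.6 kcal/mol and +0.5 kcal/mol lie eight of ten: this step lies inside that span. Here the allowance outweighs the class's median move, -0.9 kcal/mol; for a next step of this class computed alike, add the class's median to its barrier at M06-2X/def2-TZVP and allow 1.4 kcal/mol either way for the barrier at ωB97M-V/def2-TZVP: eight of ten or more of the counted steps lay inside. Taken as it is, this step's barrier at M06-2X/def2-TZVP misses the one at ωB97M-V/def2-TZVP by 0.4 kcal/mol; the class's median added gives a sum of 67.3 kcal/mol, 0.5 kcal/mol away: within the allowance; here the barrier at M06-2X/def2-TZVP taken as it is lies nearer than the sum. The 76 steps counted include this step.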